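`C[C@:9]12[C@@H](C(N)=O)C[C@H:6]([CH:8]=[N:2]1)[N:7]=[N:3]2`

A: Start with the bridgeheads. C9 carries a methyl group and is bonded to N2, N3 and the ring carbon bearing the carboxamide group. C6 carries one hydrogen and is bonded to N7, C8 and the ring methylene. N3 is doubly bonded to N7, and C8 is doubly bonded to N2.

B: And the reaction as drawn?

A: The step runs `C[C@:9]12[C@@H](C(N)=O)C[C@H:6]([CH:8]=[N:2]1)[N:7]=[N:3]2>>C[C:9]1=[N:2][CH:8]=[CH:6]C[C@@H]1C(N)=O.[N:7]#[N:3]`

B: Which bonds change?

A: C9-N3 and N7-C6 break. N3-N7 rises to a triple bond. C9-N2 and C6-C8 each rise to a double bond, and C8-N2 drops to a single bond.

B: What do we call the step?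

A: The step drawn here, read from left to right, is a retro-Diels-Alder loss of dinitrogen from the bicyclic adduct of an azine and an alkene.

B: What would one expect from the structures alone?

A: The forecaster reasoned that the new nitrogen triple bond would supply a large driving force. It reasoned that N2 and the methyl group should assist the stretching of C9-N3. Conjugation with the C8-N2 double bond should likewise assist N7-C6. It expected a moderate barrier and a large but not extreme release of energy.

B: So how high is the barrier?

A: Unless something else is named, an energy here is an electronic energy at ωB97M-V/def2-TZVP on geometries from B3LYP-D3(BJ)/def2-SVP in the gas phase, and a barrier is counted from the reactant at its lowest located minimum. The step has a barrier in electronic energy above the reactant at its lowest located minimum at ωB97M-V/def2-TZVP//B3LYP-D3(BJ)/def2-SVP in the gas phase that comes to 12.0 kcal/mol. The blind forecast of 22.0 kcal/mol for the barrier in electronic energy above the reactant at its lowest located minimum at ωB97M-V/def2-TZVP//B3LYP-D3(BJ)/def2-SVP in the gas phase was 10.0 kcal/mol too high.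

B: Now add the zero-point term.

A: That version of the count gives a barrier in electronic energy with zero-point energy above the reactant at its lowest located minimum at ωB97M-V/def2-TZVP//B3LYP-D3(BJ)/def2-SVP in the gas phase that comes to 10.1 kcal/mol.

B: What is the next term, exactly?

A: The enthalpy of activation is the heat content of the saddle point minus that of the reactant, with vibrational and thermal terms included. The calculation has a barrier in enthalpy above the reactant at its lowest located minimum at ωB97M-V/def2-TZVP//B3LYP-D3(BJ)/def2-SVP in the gas phase that comes to 10.4 kcal/mol.

B: And free energy?

A: The harmonic treatment gives a barrier in free energy (harmonic, 1 atm) above the reactant at its lowest located minimum at ωB97M-V/def2-TZVP//B3LYP-D3(BJ)/def2-SVP in the gas phase that comes to 9.6 kcal/mol.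

B: What about the low modes?

A: Treating them after Grimme gives a barrier in free energy (low modes after Grimme, 1 atm) above the reactant at its lowest located minimum at ωB97M-V/def2-TZVP//B3LYP-D3(BJ)/def2-SVP in the gas phase that comes to 9.7 kcal/mol.

B: Then the standard state.

A: The harmonic count now shows a barrier in free energy (harmonic, 1 M) above the reactant at its lowest located minimum at ωB97M-V/def2-TZVP//B3LYP-D3(BJ)/def2-SVP in the gas phase that comes to 9.6 kcal/mol. The Grimme count shows a barrier in free energy (low modes after Grimme, 1 M) above the reactant at its lowest located minimum at ωB97M-V/def2-TZVP//B3LYP-D3(BJ)/def2-SVP in the gas phase that comes to 9.7 kcal/mol.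

B: Is there another starting point for the count?

A: Counting from the minimum at the reactant end of the path yields a barrier in electronic energy above the minimum at the reactant end of the path at ωB97M-V/def2-TZVP//B3LYP-D3(BJ)/def2-SVP in the gas phase that comes to 12.0 kcal/mol.

B: Where does the step lead?

A: The path shows a reaction energy in electronic energy between the minima at the two ends of the path at ωB97M-V/def2-TZVP//B3LYP-D3(BJ)/def2-SVP in the gas phase that comes to -35.5 kcal/mol. The same path shows a reaction energy in electronic energy between the minima at the two ends of the path at B3LYP-D3(BJ)/def2-SVP in the gas phase that comes to -33.6 kcal/mol. The products show a reaction energy in electronic energy between the separate, relaxed molecules of the two sides at ωB97M-V/def2-TZVP//B3LYP-D3(BJ)/def2-SVP in the gas phase that comes to -35.3 kcal/mol. The blind forecast of -50.0 kcal/mol for the reaction energy in electronic energy between the separate, relaxed molecules of the two sides at ωB97M-V/def2-TZVP//B3LYP-D3(BJ)/def2-SVP in the gas phase was 14.7 kcal/mol too low.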